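`O=C(c1c[cH:1][cH:4][cH:6][c:5]1[O:9][CH2:11][CH:3]=[CH2:10])C(F)(F)F`

Let me read the drawing. C5 on the benzene ring carries the ether oxygen O9, and O9 carries an allyl chain: C11 is its methylene, C3 its middle carbon, C10 its terminal methylene. One ring neighbour of C5 holds the trifluoroacetyl group. The other neighbour is C6, which bears a hydrogen.

Now the whole step: `O=C(c1c[cH:1][cH:4][cH:6][c:5]1[O:9][CH2:11][CH:3]=[CH2:10])C(F)(F)F>>O=C(C1=C[CH:1]=[CH:4][C@H:6]([CH2:10][CH:3]=[CH2:11])[C:5]1=[O:9])C(F)(F)F`. I go through it bond by bond. C6-C10 forms. O9-C11 breaks. C5-O9 rises to a double bond, so C5 ends as a ketone carbon. C11-C3 rises to a double bond and C3-C10 drops to a single bond, so the allyl chain now hangs on C6 through C10. In the ring, C6-C5 and C6-C4 drop to single bonds, and C4-C1 rises to a double bond. C6 keeps its hydrogen.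

As drawn, from left to right, this step is a Claisen-type [3,3]-sigmatropic rearrangement of an allyl vinyl or allyl aryl ether, sulfide or amine.

I commit to that reading and go on. At the saddle point, six of the labelled atoms form a ring, and that ring has the chair shape.

Two questions stay open. How high is the barrier? And how far does that number differ from level to level?

The saddle point and the minima on both sides were optimised at B3LYP-D3(BJ)/def2-SVP. Each other level here is a single point on those structures. Here the level is B3LYP-D3(BJ)/def2-SVP in the gas phase, energies are told in electronic energy and a barrier is measured from the reactant at its lowest located minimum, save where something else is named.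

I start with the level of the structures themselves, where the step has a 33.0 kcal/mol barrier at B3LYP-D3(BJ)/def2-SVP in the gas phase, in electronic energy, above the reactant at its lowest located minimum. Between its two ends, the step has an 11.4 kcal/mol reaction energy at B3LYP-D3(BJ)/def2-SVP in the gas phase, in electronic energy, between the reactant and the product, each at its lowest located minimum.

I keep that functional and change the basis set. The calculation now has a 31.6 kcal/mol barrier at B3LYP-D3(BJ)/def2-TZVP//B3LYP-D3(BJ)/def2-SVP in the gas phase, in electronic energy, above the reactant at its lowest located minimum. The two ends are separated by a 10.5 kcal/mol reaction energy at B3LYP-D3(BJ)/def2-TZVP//B3LYP-D3(BJ)/def2-SVP in the gas phase, in electronic energy, between the reactant and the product, each at its lowest located minimum. Set against B3LYP-D3(BJ)/def2-SVP, B3LYP-D3(BJ)/def2-TZVP//B3LYP-D3(BJ)/def2-SVP lowers the barrier, counted from the reactant at its lowest located minimum, by 1.4 kcal/mol; both barriers are in electronic energy in the gas phase.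

Next on my list is another level of the same family. Here the step shows a 34.6 kcal/mol barrier at B3LYP/6-31G(d)//B3LYP-D3(BJ)/def2-SVP in the gas phase, in electronic energy, above the reactant at its lowest located minimum. Its two ends come with a 12.1 kcal/mol reaction energy at B3LYP/6-31G(d)//B3LYP-D3(BJ)/def2-SVP in the gas phase, in electronic energy, between the reactant and the product, each at its lowest located minimum. Set against B3LYP-D3(BJ)/def2-SVP, B3LYP/6-31G(d)//B3LYP-D3(BJ)/def2-SVP raises the barrier, counted from the reactant at its lowest located minimum, by 1.6 kcal/mol; both barriers are in electronic energy in the gas phase.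

I leave that family now and take the next one. What is the number here? The step has a 40.3 kcal/mol barrier at M06-2X/6-31G(d)//B3LYP-D3(BJ)/def2-SVP in the gas phase, in electronic energy, above the reactant at its lowest located minimum. For the two ends, I note a 12.7 kcal/mol reaction energy at M06-2X/6-31G(d)//B3LYP-D3(BJ)/def2-SVP in the gas phase, in electronic energy, between the reactant and the product, each at its lowest located minimum. Set against B3LYP-D3(BJ)/def2-SVP, M06-2X/6-31G(d)//B3LYP-D3(BJ)/def2-SVP raises the barrier, counted from the reactant at its lowest located minimum, by 7.3 kcal/mol; both barriers are in electronic energy in the gas phase.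

I hold that functional and change the basis set again. The step shows a 39.3 kcal/mol barrier at M06-2X/6-311+G(d,p)//B3LYP-D3(BJ)/def2-SVP in the gas phase, in electronic energy, above the reactant at its lowest located minimum. Its ends come with an 11.5 kcal/mol reaction energy at M06-2X/6-311+G(d,p)//B3LYP-D3(BJ)/def2-SVP in the gas phase, in electronic energy, between the reactant and the product, each at its lowest located minimum. Set against B3LYP-D3(BJ)/def2-SVP, M06-2X/6-311+G(d,p)//B3LYP-D3(BJ)/def2-SVP raises the barrier, counted from the reactant at its lowest located minimum, by 6.3 kcal/mol; both barriers are in electronic energy in the gas phase.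

One level remains on my list. The calculation has a 39.8 kcal/mol barrier at ωB97X-D/def2-TZVP//B3LYP-D3(BJ)/def2-SVP in the gas phase, in electronic energy, above the reactant at its lowest located minimum. The two ends stand at a 9.5 kcal/mol reaction energy at ωB97X-D/def2-TZVP//B3LYP-D3(BJ)/def2-SVP in the gas phase, in electronic energy, between the reactant and the product, each at its lowest located minimum. Set against B3LYP-D3(BJ)/def2-SVP, ωB97X-D/def2-TZVP//B3LYP-D3(BJ)/def2-SVP raises the barrier, counted from the reactant at its lowest located minimum, by 6.8 kcal/mol; both barriers are in electronic energy in the gas phase.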